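On the left of `CC[N:1](/[CH:4]=[N:2]/c1ccc([N+](=O)[O-])cc1)[C:9](C)=O>>CC/[N:1]=[CH:4]/[N:2](c1ccc([N+](=O)[O-])cc1)[C:9](C)=O`, N1 carries an ethyl group and the acetyl group, whose carbonyl carbon is C9. N1 is also joined to C4, a carbon with a double bond to N2, and N2 carries the nitrophenyl ring. On the right the acetyl group is bonded to N2, and N1 keeps the ethyl group and has a double bond to C4. The bond C9-N1 breaks, C9-N2 forms, N1-C4 rises to a double bond and C4-N2 drops to a single bond. The step drawn here, read from left to right, is a 1,3-shift of an acyl group between the two nitrogens of an amidine.

The forecaster pictured one step with C9 bridged between both nitrogens. It reasoned that C9 would have to turn roughly tetrahedral while partly bonded to both, and it expected that to cost energy. The forecaster argued that the conjugated system should spare the molecule much reorganization. The forecaster thought the nitro group would make N2 a poorer nucleophile. The forecaster reasoned that the ethyl group would make N1 a worse leaving nitrogen. Both effects were expected to push the barrier up. The forecaster judged the reactant to have a favourable push-pull arrangement. It reasoned that N2 in the product would have to share its lone pair among the acetyl group, the ring and the new double bond. The forecaster concluded that the product should lie above the reactant.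

Now the climb itself. Unless the sentence names something else, read every energy as electronic energy at ωB97M-V/def2-TZVP on geometries from B3LYP-D3(BJ)/def2-SVP in the gas phase and every barrier as measured from the reactant at its lowest located minimum. The calculation arrives at a barrier of 40.9 kcal/mol in electronic energy above the reactant at its lowest located minimum at ωB97M-V/def2-TZVP//B3LYP-D3(BJ)/def2-SVP in the gas phase. The blind forecast of 30.0 kcal/mol for the barrier in electronic energy above the reactant at its lowest located minimum at ωB97M-V/def2-TZVP//B3LYP-D3(BJ)/def2-SVP in the gas phase proved 10.9 kcal/mol too low.

Other kinds of energy come next, starting from that electronic energy. Zero-point energy comes in first, and the step then shows a barrier of 38.8 kcal/mol in electronic energy with zero-point energy above the reactant at its lowest located minimum at ωB97M-V/def2-TZVP//B3LYP-D3(BJ)/def2-SVP in the gas phase. Enthalpy is next, with a barrier of 38.9 kcal/mol in enthalpy above the reactant at its lowest located minimum at ωB97M-V/def2-TZVP//B3LYP-D3(BJ)/def2-SVP in the gas phase.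

The next figure is the one that goes into a rate: what it costs a molecule to reach the saddle point at a given temperature. Here the step stands at a barrier of 38.3 kcal/mol in free energy (harmonic, 1 atm) above the reactant at its lowest located minimum at ωB97M-V/def2-TZVP//B3LYP-D3(BJ)/def2-SVP in the gas phase. Going from electronic energy to free energy (harmonic, 1 atm) at B3LYP-D3(BJ)/def2-SVP in the gas phase lowers the barrier, counted from the reactant at its lowest located minimum, by 2.6 kcal/mol. Changing the standard state brings a barrier of 38.3 kcal/mol in free energy (harmonic, 1 M) above the reactant at its lowest located minimum at ωB97M-V/def2-TZVP//B3LYP-D3(BJ)/def2-SVP in the gas phase. Handling the low modes differently gives a barrier of 38.6 kcal/mol in free energy (low modes after Grimme, 1 atm) above the reactant at its lowest located minimum at ωB97M-V/def2-TZVP//B3LYP-D3(BJ)/def2-SVP in the gas phase. The same handling at the other standard state gives a barrier of 38.6 kcal/mol in free energy (low modes after Grimme, 1 M) above the reactant at its lowest located minimum at ωB97M-V/def2-TZVP//B3LYP-D3(BJ)/def2-SVP in the gas phase.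

A barrier also depends on where the count starts. The minimum at the reactant end of the path is a starting point of its own, and from it the step shows a barrier of 37.8 kcal/mol in electronic energy above the minimum at the reactant end of the path at ωB97M-V/def2-TZVP//B3LYP-D3(BJ)/def2-SVP in the gas phase.

Last, where the step leads. The step closes with a 6.4 kcal/mol reaction energy in electronic energy between the minima at the two ends of the path at ωB97M-V/def2-TZVP//B3LYP-D3(BJ)/def2-SVP in the gas phase. A second figure is an 8.0 kcal/mol reaction energy in electronic energy between the minima at the two ends of the path at B3LYP-D3(BJ)/def2-SVP in the gas phase. A third figure is a 6.3 kcal/mol reaction energy in electronic energy between the reactant and the product, each at its lowest located minimum at ωB97M-V/def2-TZVP//B3LYP-D3(BJ)/def2-SVP in the gas phase. The blind forecast of 4.0 kcal/mol for the reaction energy in electronic energy between the reactant and the product, each at its lowest located minimum at ωB97M-V/def2-TZVP//B3LYP-D3(BJ)/def2-SVP in the gas phase proved 2.3 kcal/mol too low.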